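`C/[N:6]=[N+:3](\C)[N-:5]C(=O)C(F)(F)F.C[Se][CH:4]=[CH2:7]>>C[Se][C@H:4]1[N:6](C)[N:3](C)[N:5](C(=O)C(F)(F)F)[CH2:7]1`

`C/[N:6]=[N+:3](\C)[N-:5]C(=O)C(F)(F)F.C[CH:4]=[CH2:7]>>C[N:6]1[N:3](C)[N:5](C(=O)C(F)(F)F)[CH2:7][C@H:4]1C`

The two reactions drawn here belong to one class: read from left to right, each is a 1,3-dipolar cycloaddition of an azimine to an alkene.

Both the methylseleno member and the methyl member use one azimine, a chain of the three nitrogen atoms N6, N3 and N5. N3 is the middle atom and carries a methyl group and the formal positive charge. N6 carries a methyl group and is doubly bonded to N3. N5 carries the formal negative charge and a trifluoroacetyl group, whose carbonyl carbon stands between N5 and a carbon bearing three fluorine atoms. Each alkene has the double bond C4-C7, with C7 as a methylene end. In both reactions the two ends of the nitrogen chain add across the alkene: the new bond N6-C4 forms, the new bond N5-C7 forms, N6-N3 drops to a single bond, and C4-C7 drops to a single bond. The one group that differs stands on C4. In the methylseleno member it is a selenium atom bonded to C4 and to a methyl group; in the methyl member it is a methyl group bonded to C4 through its carbon. This group therefore sits directly on an atom that receives a new bond, and C7 lies next to it. Each product holds a saturated five-membered ring of three nitrogen atoms in a row and two carbon atoms. The changed group remains on C4, now a ring carbon bearing one hydrogen, and the trifluoroacetyl group remains on N5.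

Both levels use one set of geometries, optimised at B3LYP-D3(BJ)/def2-SVP; the numbers compared are electronic energies in the gas phase; at 1.0 kcal/mol or less a gap counts as too close to call; the zero of both barriers is the separated molecules.

The methylseleno member's barrier stands at 4.6 kcal/mol and the methyl member's at 6.2 kcal/mol at B3LYP-D3(BJ)/def2-SVP; between the two lies a gap of 1.6 kcal/mol, the methylseleno member being the lower.

The methylseleno member comes to a barrier of 13.8 kcal/mol at ωB97M-V/def2-TZVP, the methyl member to one of 15.0 kcal/mol; between the two lies a gap of 1.2 kcal/mol, the methylseleno member being the lower.

Set against B3LYP-D3(BJ)/def2-SVP, ωB97M-V/def2-TZVP moves the methylseleno member's barrier by +9.2 kcal/mol and the methyl member's by +8.8 kcal/mol; the methyl member's barrier less the methylseleno member's makes a gap of +1.6 kcal/mol before the change and of +1.2 kcal/mol after, a move of 0.4 kcal/mol.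

For the 133 pairs counted in this class, which 124 reactions make up, the median size of a barrier's move is 7.7 kcal/mol, that of a gap's move 0.7 kcal/mol; 1.4 kcal/mol or less is the move of eight gaps in ten; where the gap is called at B3LYP-D3(BJ)/def2-SVP, in 78 pairs, the order holds at ωB97M-V/def2-TZVP in 57, turns in none and is too close to call in 21; the class's count takes in this pair too.

When a further pair of the class is taken up, the estimate of the gap at ωB97M-V/def2-TZVP is the gap at B3LYP-D3(BJ)/def2-SVP, to within 1.4 kcal/mol in eight cases of ten; against a gap's 0.7 kcal/mol, a barrier's own median move is 7.7 kcal/mol: twice as much or more; what is counted is what the change of level does to a pair's gap, not the error of either level.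

This pair's gap moves by 0.4 kcal/mol, within the allowance of 1.4 kcal/mol; the methylseleno member has the lower barrier at B3LYP-D3(BJ)/def2-SVP and at ωB97M-V/def2-TZVP alike: the order holds.

How often such an estimate holds was counted on some computed cases of the class; for further cases it may hold less often.

Each member's transition state is the endo one; the exo paths are not compared here.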